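`C=CC[N:2]=[N+:8]=[N-:1].FC(F)[C:5]#[CH:4]>>C=CC[n:2]1[n:8][n:1][cH:4][c:5]1C(F)F`

`C=C[N:2]=[N+:8]=[N-:1].FC(F)[C:5]#[CH:4]>>C=C[n:2]1[n:8][n:1][cH:4][c:5]1C(F)F`

The two reactions drawn here belong to one class: read from left to right, each is a 1,3-dipolar cycloaddition of an azide to an alkyne.

The single change between the two structures lies on N2 of the azide: the allyl member carries an allyl group there, the vinyl member a vinyl group. In both azides a chain of three nitrogens runs from N2 through the central N8 to the terminal N1. The other molecule is the same alkyne in both reactions: C4 is its terminal carbon and bears hydrogen, and C5 bears the difluoromethyl group. Two bonds form, N2-C5 and N1-C4, and they join the ends of the azide chain to the two alkyne carbons; no bond is drawn as breaking. The changed group stands directly on N2, an atom of a new bond. In the vinyl member, a carbon of the carbon-carbon double bond is attached to N2; in the allyl member, a methylene carbon is attached to N2 and separates the double bond from it. In neither reaction do the carbons of that double bond take part in a new bond. Each product has a five-membered ring, a triazole, with the ring sequence N2, N8, N1, C4, C5. C4 keeps its hydrogen, C5 keeps the difluoromethyl group, and N2 keeps the allyl group in one product and the vinyl group in the other.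

The zero of both barriers is the separated molecules; every barrier below is an electronic energy at B3LYP-D3(BJ)/def2-SVP; both media are asked on one set of geometries, optimised in the gas phase; a gap is called only where it is larger than 1.0 kcal/mol.

In the gas phase the calculation gives 9.6 kcal/mol for the allyl member and 11.1 kcal/mol for the vinyl member; the allyl member's is the lower by 1.5 kcal/mol.

For the allyl member the barrier in a conductor-like polarizable continuum model of acetonitrile is 11.6 kcal/mol, for the vinyl member it is 13.2 kcal/mol: the allyl member has the lower one, by 1.6 kcal/mol.

Between the gas phase and the conductor-like model of acetonitrile the two barriers move by +2.0 kcal/mol (the allyl member) and +2.1 kcal/mol (the vinyl member); the gap between the two, counted as the vinyl member's barrier less the allyl member's, changes from +1.5 kcal/mol to +1.6 kcal/mol, by 0.1 kcal/mol.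

Over 420 counted pairs, made of 327 reactions of this class, barriers move by 2.0 kcal/mol in the median, gaps by 0.3 kcal/mol, each taken without its sign; in eight of ten pairs the gap moves by 0.8 kcal/mol at most; the order that is called in the gas phase, in 226 pairs, stands in the conductor-like model of acetonitrile in 185, is turned round in none and is too close to call in 41; this pair is one of those counted.

If a further pair of this class is in question, the gap in the gas phase stands for the gap in the conductor-like model of acetonitrile, give or take 0.8 kcal/mol in eight cases of ten; a single barrier is another matter: its median move, 2.0 kcal/mol, is at least twice the gap's, 0.3 kcal/mol; the 0.8 kcal/mol comes from the spread of the gaps' moves and holds nothing of the error of the continuum model.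

This pair's own move of the gap, 0.1 kcal/mol, lies within the 0.8 kcal/mol of eight in ten; and the order stands: the lower barrier is the allyl member's in the gas phase and in the conductor-like model of acetonitrile.

How often such an estimate holds was counted on some computed cases of the class; for further cases it may hold less often.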